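Which bonds have to be made and broken to get from left to right in `Br[c:9]1o[cH:6][cH:1][cH:8]1.N#C[C:7]#[CH:2]>>N#C[C:7]1=[CH:2][C@H:6]2O[C@:9]1(Br)[CH:8]=[CH:1]2`? As drawn, from left to right, this step is a Diels-Alder reaction with an alkyne as the dienophile.

You can read the answer off the structures. Two bonds form, C9-C7 and C6-C2, and no bond breaks outright. What are the partners? One is a furan that carries a bromine, its ring made of one oxygen and four carbons. C9 is the ring carbon that carries the bromine, and it is bonded to the ring oxygen and to C8. C6 is the other carbon bonded to that oxygen. C6, C1 and C8 each carry a hydrogen. As drawn, C9 and C8 share one double bond, C6 and C1 share the other, and C8-C1 is the single bond between them. So C9, C8, C1 and C6 make up the diene, with C9 and C6 as its ends.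

The other partner is cyanoacetylene. Its C7 and C2 share a triple bond; C7 carries the cyano group and C2 carries a hydrogen. Which end goes where? C7 bonds to C9, the carbon with the bromine, and C2 bonds to C6, the carbon with the hydrogen.

What happens to the remaining bonds? C7-C2 drops to a double bond. C9-C8 and C1-C6 each drop to a single bond, and C8-C1 rises to a double bond.

What is new in the product? A six-membered carbon ring has appeared, and the furan oxygen now bridges C9 and C6 across it. C9 keeps its bromine and C7 its cyano group.

The geometries come from B3LYP-D3(BJ)/def2-SVP; the barriers, electronic energies in the gas phase, count from the separated molecules. This step's barrier is 16.8 kcal/mol at B3LYP-D3(BJ)/def2-SVP and 22.3 kcal/mol at ωB97M-V/def2-TZVP: it moves by +5.5 kcal/mol. That move has a median of +5.5 kcal/mol in its class (78 steps computed alike) and runs from +3.9 kcal/mol to +7.8 kcal/mol in eight of ten: this step lies inside that span. What to allow for on a next step of this class computed alike: 2.3 kcal/mol around the barrier at B3LYP-D3(BJ)/def2-SVP with the class's median added, as in eight of ten or more of these steps. For this step the sum is 22.3 kcal/mol and the barrier at ωB97M-V/def2-TZVP 22.3 kcal/mol: 0.0 kcal/mol apart, within the allowance; without the median added the miss is 5.5 kcal/mol; this step is one of the 78 steps counted.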